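Look at the ring with me before anything else. The reactant `C[c:9]1[n:1][cH:3][n:8](C)[cH:6]1` is a five-membered ring that holds two nitrogens, N1 and N8. N8 carries a methyl group, C9 carries the other methyl group, and C3 and C6 each carry a hydrogen. C3 is the carbon between the two nitrogens.

Now look at the product, `C[C:9](=[N+:1]=[CH-:3])/[CH:6]=[N:8]/C`. What has happened to the ring? It is open. N8-C3 breaks, and that is the only bond that is cut. In the chain as drawn, N8-C6 and C9-N1 rise to double bonds and C9-C6 drops to a single bond. C3 ends up as a terminal carbon with a formal negative charge, attached to N1, which now has a formal positive charge. The two methyl groups stay where they were, on N8 and on C9.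

So you have one bond to break, a ring to give up, and a product drawn with separated charges. How high is the barrier for that? And how does the number depend on the level at which you ask for it? Before you hear any energy, you need the convention: the level is B3LYP-D3(BJ)/def2-SVP in the gas phase and the energies are given in electronic energy, unless something else is named; a barrier is counted from the minimum at the reactant end of the path. The saddle point and the minima on both sides of it were optimised there; every other level is a single point on those structures.

Start with the geometry's own level, where the opening of the ring costs a 65.7 kcal/mol barrier in electronic energy above the minimum at the reactant end of the path at B3LYP-D3(BJ)/def2-SVP in the gas phase. Where does the path end? The open chain lies at a 62.5 kcal/mol reaction energy in electronic energy between the minima at the two ends of the path at B3LYP-D3(BJ)/def2-SVP in the gas phase.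

Next, take away the dispersion term and keep the rest, and you find a 65.6 kcal/mol barrier in electronic energy above the minimum at the reactant end of the path at B3LYP/def2-SVP//B3LYP-D3(BJ)/def2-SVP in the gas phase. As for the shift, set against B3LYP-D3(BJ)/def2-SVP, B3LYP/def2-SVP//B3LYP-D3(BJ)/def2-SVP moves the barrier, counted from the minimum at the reactant end of the path, by 0.1 kcal/mol, which counts as about the same, both in electronic energy in the gas phase.

Then comes the next level by name, with a 72.5 kcal/mol barrier in electronic energy above the minimum at the reactant end of the path at M06-2X/def2-TZVP//B3LYP-D3(BJ)/def2-SVP in the gas phase. Here set against B3LYP-D3(BJ)/def2-SVP, M06-2X/def2-TZVP//B3LYP-D3(BJ)/def2-SVP raises the barrier, counted from the minimum at the reactant end of the path, by 6.8 kcal/mol, both in electronic energy in the gas phase. The ring opening itself comes out as a 67.9 kcal/mol reaction energy in electronic energy between the minima at the two ends of the path at M06-2X/def2-TZVP//B3LYP-D3(BJ)/def2-SVP in the gas phase.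

One level remains, and it yields a 71.8 kcal/mol barrier in electronic energy above the minimum at the reactant end of the path at ωB97M-V/def2-TZVP//B3LYP-D3(BJ)/def2-SVP in the gas phase. What is its shift? Set against B3LYP-D3(BJ)/def2-SVP, ωB97M-V/def2-TZVP//B3LYP-D3(BJ)/def2-SVP raises the barrier, counted from the minimum at the reactant end of the path, by 6.1 kcal/mol, both in electronic energy in the gas phase.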